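Look at the two structures with me. The forecaster thought at once of a swap of two single bonds around four atoms. Here is the reactant, `[H]/N=[C:6](/C[C:3](=O)[C:5](=O)O)[NH2:2]`, and here is the product, `[H]/N=[C:6](\C[C:3](=O)[NH2:2])[C:5](=O)O`. Which bonds change? C5-C6 forms and C3-N2 forms. C5-C3 breaks and C6-N2 breaks. The four reacting atoms make a ring of four at the transition state.

What would you make of such a ring? The forecaster reasoned that the methylene bridge locks the ring into a small cage. It reasoned that such a cage would force both migrating groups into acute angles and leave the partial bonds poorly aligned. The forecaster judged the carboxyl group a poor migrating carbon, and it thought that a strong carbon-carbon bond would have to be given up with nothing to compensate. The forecaster therefore expected a very high barrier. The forecaster thought that the lone pair on nitrogen could add to the ketone carbon with some ease, so it expected the new carbon-nitrogen contact to be the shorter of the two forming ones. And where would the saddle point lie? The forecaster judged the product to be about as stable as the reactant, so it expected a central transition state.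

Now you need to know whose numbers come next. The energies are electronic energies at B3LYP-D3/TZVP in the gas phase, each side as the set optimised it: the energies and the saddle point come from the RGD1 data set, which assigned the saddle point to this reaction with a trained classifier and reports no path followed from it at a DFT level. Ours are the bond orders (Wiberg, IAO basis) and the IAO charges, at B3LYP-D3(BJ)/def2-SVP on the set's geometries.

How do the four distances look? The saddle point shows 2.14 Å for C5-C6 and 1.60 Å for C3-N2 and 2.40 Å for C5-C3 and 1.58 Å for C6-N2 at the transition state. The bond orders go with these lengths: the bond order of C3-N2 at the transition state, 0.73, is larger than that of C5-C6, 0.30. For the two breaking bonds, the bond order of C6-N2 at the transition state, 0.76, is larger than that of C5-C3, 0.16. How far has each bond changed? On the carboxyl carbon and its two partners: C5-C3 stands at 83% of its change in bond order at the transition state, and C5-C6 stands at 33% of its change in bond order. On the nitrogen and its two partners: C3-N2 stands at 60% of its change in bond order, and C6-N2 stands at 36% of its change in bond order. The calculation also says that C5-C3 is further along than C5-C6 at the transition state. Over the whole ring, on average the four forming and breaking bonds stand at 53% of their change in bond order at the transition state.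

How high is it? The calculation gives a barrier of 78.5 kcal/mol above the reactant. For the two sides it gives a reaction energy of -12.7 kcal/mol. At this level the product is more stable, relative to the reactant, than the forecaster judged. For the way back you then have a 91.2 kcal/mol reverse barrier above the product.

Now take the items one by one. On the height: the blind forecast of 70.0 kcal/mol for the barrier was 8.5 kcal/mol too low. On the carbon-carbon distance: the blind forecast of 2.10 Å for C5-C6 at the transition state was 0.04 Å too short, which counts as a hit. On the carbon-nitrogen distance: the forecast of 1.80 Å for C3-N2 was 0.20 Å too long. On the place of the saddle point: the blind forecast that the transition state would be central holds: the saddle point is central.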